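`C[C:5](=[O:1])[CH:8]=[C:4]=[O:3].C[C:9](CCC#N)=[O:6]`

The bonds to make are O1-C9 and C4-O6, and the whole change is drawn here: `C[C:5](=[O:1])[CH:8]=[C:4]=[O:3].C[C:9](CCC#N)=[O:6]>>C[C:5]1=[CH:8][C:4](=[O:3])[O:6][C@@:9](C)(CCC#N)[O:1]1`. As drawn, from left to right, this step is a [4+2] cycloaddition of an alpha-oxoketene with a carbonyl compound to a 1,3-dioxin-4-one.

Partners, for my own record. The first molecule, `C[C:5](=[O:1])[CH:8]=[C:4]=[O:3]`, brings a chain of four reacting atoms: O1, C5, C8 and C4. O1 is a carbonyl oxygen double-bonded to C5, and C5 carries a methyl group. C8 bears a single hydrogen and is double-bonded to C4, the ketene carbon, which is double-bonded in turn to O3. The second molecule, `C[C:9](=[O:6])CCC#N`, is a ketone and brings two reacting atoms, its carbonyl carbon C9 and its oxygen O6. C9 carries a methyl group and a two-carbon chain ending in a cyano group. Neither the chain nor the cyano group has a labelled atom.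

Now the changes. O1 of the first molecule forms a new bond to the ketone carbon: that is O1-C9. The ketone oxygen forms a new bond to the ketene carbon: that is C4-O6. No bond breaks outright as drawn. The remaining drawn changes are changes of order: C9-O6 drops to a single bond, O1-C5 drops to a single bond, C8-C4 drops to a single bond, and C5-C8 rises to a double bond. O3 is drawn as a carbonyl oxygen on C4 on both sides of the arrow.

New in the product is a six-membered ring of O1, C5, C8, C4, O6 and C9. C9 now bears two ring oxygens beside its methyl group and its chain, and it is drawn as a stereocentre. C4 now bears O6 as well as O3.

Counted from the complex of the two partners: electronic energies, gas phase, geometries from B3LYP-D3(BJ)/def2-SVP throughout. Counted from the separated molecules this step's barrier at M06-2X/def2-TZVP is 5.5 kcal/mol: the two first bind to a complex 6.8 kcal/mol below them, and it is from that complex that the climb to the saddle point starts; so the barriers here count from it. This step's barrier reads 12.3 kcal/mol at M06-2X/def2-TZVP and 11.0 kcal/mol at ωB97M-V/def2-TZVP, a move by -1.3 kcal/mol. The 248 steps of its class computed alike show -1.1 kcal/mol in the median for that change, eight of ten between -1.5 kcal/mol and -0.7 kcal/mol: this step lies inside that span. The barrier at M06-2X/def2-TZVP with the class's median added came within 0.4 kcal/mol of the barrier at ωB97M-V/def2-TZVP in eight of ten or more of these steps: allow for as much on a next step of the class. For this step too the sum came within the allowance: 11.2 kcal/mol, 0.2 kcal/mol from its barrier at ωB97M-V/def2-TZVP; without the median added the miss is 1.3 kcal/mol; this step is itself among the 248 steps counted.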